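B: How high is the pass that this small ring has to cross?

A: Start from the drawing: `COC(=O)C[C:7]1=[N:9][C@@H:8](C)[CH2:2]1>>COC(=O)C[C:7](/[N:9]=[CH:8]\C)=[CH2:2]`.

B: Name it.

A: The step drawn here, read from left to right, is a four-electron ring opening of a 1-azetine.

B: Then take me through the left side. What is there?

A: The reactant `COC(=O)C[C:7]1=[N:9][C@@H:8](C)[CH2:2]1` holds a four-membered ring. Its ring atoms are C2, C7, N9 and C8. C7 carries the side chain with the ester group, C8 carries a methyl group and a hydrogen, and C2 is a ring methylene.

B: And what has to change to reach `C=C(CC(=O)OC)/N=C\C`?

A: C2-C8 breaks, and it is the one bond that does. C2-C7 rises to a double bond, N9-C8 rises to a double bond, and C7-N9 drops to a single bond. C7 and C8 stay linked through N9, which gives an open chain. No bond of the ester group or the methyl group changes in the drawing.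

B: That makes four bonds in play around one ring. Can all of that happen in a single passage, or does the path pause somewhere? And how long is C2-C8 at the saddle point?

A: The path runs from C2-C8 at 1.56 Å at the reactant end of the path to C2-C8 at 2.16 Å at the transition state.

B: Is that bond still holding there? How far have the others moved?

A: Bond orders are Wiberg bond orders in the IAO basis and charges are IAO charges, at B3LYP-D3(BJ)/def2-SVP. At the saddle point the calculation has C2-C8 with a bond order of 0.54 at the transition state and C7-N9 with a bond order of 1.54. Alongside them stand C2-C7 with a bond order of 1.34 and N9-C8 with a bond order of 1.34. Put as progress, C2-C8 stands at 46% of its change in bond order.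

B: Where does that place the structure between the two ends, and what about my question on a pause?

A: The transition state is central, and the path has a single stage. The optimised structure has a single imaginary frequency of 659i cm-1.

B: The two ends of the breaking bond are different carbons: one is a bare methylene, the other bears the methyl group. Does either of them take up electrons as the bond stretches?

A: C2 carries -0.30 e on C2 at the reactant end of the path and -0.37 e on C2 at the transition state. At C8 the calculation places 0.03 e on C8 at the reactant end of the path and 0.08 e on C8 at the transition state.

B: Back to where I began. What is the height of the pass?

A: Unless something else is named, an energy here is an electronic energy at M06-2X/def2-TZVP on geometries from B3LYP-D3(BJ)/def2-SVP in the gas phase, and a barrier is counted from the reactant at its lowest located minimum. The climb comes out as a barrier of 41.6 kcal/mol in electronic energy above the reactant at its lowest located minimum at M06-2X/def2-TZVP//B3LYP-D3(BJ)/def2-SVP in the gas phase.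

B: And where does the open chain end up?

A: The step ends at a -3.3 kcal/mol reaction energy in electronic energy between the separate, relaxed molecules of the two sides at M06-2X/def2-TZVP//B3LYP-D3(BJ)/def2-SVP in the gas phase.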